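`CC(=O)[C:2]#[N+:6][O-:5].CO/[CH:4]=[CH:7]\C`

Groups on the reacting atoms. An acetyl group sits directly on C2, the carbon end of the nitrile oxide `CC(=O)[C:2]#[N+:6][O-:5]`, and its carbonyl carbon is the one neighbour C2 has apart from N6. N6 carries the formal plus charge and O5, at the other end of the chain, the formal minus charge. So the reacting chain runs C2, N6, O5, with no hydrogen on any of the three. The partner `CO/[CH:4]=[CH:7]\C` is an alkene with one substituent on each alkene carbon: a methoxy group on C4, bonded through its oxygen, and a methyl group on C7. Each of these two carbons also carries one hydrogen, and the methoxy and methyl groups are drawn on the same side of the double bond.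

Now the change itself. Two bonds form between the molecules: C2-C4, a new carbon-carbon bond, and O5-C7, a new carbon-oxygen bond. C2-N6 drops to a double bond, and C4-C7 drops to a single bond. No bond breaks as drawn.

The product `CO[C@H:4]1[C:2](C(C)=O)=[N:6][O:5][C@H:7]1C` holds a five-membered ring with one nitrogen and one oxygen in it, and it is drawn with no formal charges. Going round the ring: C2, N6, O5, C7, C4, and back to C2. The acetyl group stays on C2, now a ring carbon doubly bonded to N6. The methoxy group stays on C4, the ring neighbour of C2, and the methyl group stays on C7, the ring neighbour of O5. C4 and C7 are bonded to each other, each keeps its hydrogen, and both are drawn as stereocentres.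

As drawn, this reaction is a 1,3-dipolar cycloaddition of a nitrile oxide to an alkene; a card of that class is counted over 43 such reactions that we have computed ourselves, each with a path that joins its two ends; all of them pair a nitrile oxide with a (Z)-1,2-disubstituted alkene, and vary in the group on the nitrile oxide's carbon and in the (Z) group across the double bond from the methyl group. The level is ωB97M-V/def2-TZVP//B3LYP-D3(BJ)/def2-SVP in the gas phase, the energies are electronic, and a barrier counts from the separated molecules. The card's median barrier is 10.3 kcal/mol, and eight of ten of its barriers lie between 7.0 kcal/mol and 14.9 kcal/mol. Tried on its own members, each left out in turn, the median of the others misses the calculated barrier by 2.7 kcal/mol on the mean; 37% of these estimates lie within two kcal/mol. Left out in its turn, this reaction is given 10.2 kcal/mol. The calculation gives a barrier of 12.3 kcal/mol. That lies inside the span of the card's middle eight tenths. At 2.1 kcal/mol too low, the estimate's miss is smaller than the card's mean error of 2.7 kcal/mol. At the saddle point, for C2-C4 eight of ten of the card's reactions have 2.18 Å to 2.34 Å, the card estimates 2.25 Å, and the calculation gives 2.22 Å; for O5-C7 eight of ten of the card's reactions have 2.32 Å to 2.65 Å, the card estimates 2.47 Å, and the calculation gives 2.47 Å. Judged by how far the bond changes have come, the transition state is early.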